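`c1coc([C@@H:1]2[CH:5]=[CH:8][O:3]2)n1>>c1coc(/[CH:1]=[CH:5]/[CH:8]=[O:3])n1`

`C[Si](C)(C)[C@H:1]1[CH:5]=[CH:8][O:3]1>>C[Si](C)(C)/[CH:1]=[CH:5]/[CH:8]=[O:3]`

The pair shown is made of two reactions of a single class: from left to right as drawn, a four-electron ring opening of a 2H-oxete each time.

In the oxazol-2-yl member and the trimethylsilyl member alike, the bond changes fall on the same four atoms: C1, C5, C8 and O3. The left-hand side of each reaction holds these atoms in a four-membered ring, with O3 bonded to C1 and to C8 and a double bond between C5 and C8. The right-hand side of each holds them in an open chain that ends in an aldehyde, with O3 as its oxygen. The O3-C1 bond breaks. C8-C5 drops to a single bond. C5-C1 rises to a double bond, and O3-C8 rises to a double bond. The one group changed is the substituent on C1. The oxazol-2-yl member has an oxazole ring joined there through the carbon between its nitrogen and its oxygen; the trimethylsilyl member has a silicon bearing three methyl groups. On both sides of each reaction, that group sits directly on C1, an atom whose bonds change.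

Both reaction energies are defined alike: the difference between the reactant and the product, each at its lowest located minimum, with the left-hand side subtracted; a difference of 1.0 kcal/mol or less is too close to call; above that, the lower reaction energy is the more negative or less positive one; the four numbers rest on the structures optimised at B3LYP-D3(BJ)/def2-SVP, on which the harmonic frequencies are computed at the same level; what is compared throughout is the reaction energy at B3LYP-D3(BJ)/def2-SVP in the gas phase; the conditions behind a free energy are an ideal gas at 1 atm for each molecule, and 298.15 K. In electronic energy, -35.9 kcal/mol is computed as the reaction energy of the oxazol-2-yl member, -30.5 kcal/mol as that of the trimethylsilyl member; the difference comes to 5.4 kcal/mol, and the lower value belongs to the oxazol-2-yl member. In free energy the oxazol-2-yl member shows a reaction energy of -36.8 kcal/mol, the trimethylsilyl member one of -31.7 kcal/mol; the two differ by 5.1 kcal/mol, with the oxazol-2-yl member the lower. Run the trimethylsilyl member's reaction forwards and the oxazol-2-yl member's backwards, on paper: the energy of that exchange is the trimethylsilyl member's reaction energy less the oxazol-2-yl member's. From electronic energy to free energy, -0.9 kcal/mol is the shift of the oxazol-2-yl member's reaction energy and -1.2 kcal/mol that of the trimethylsilyl member's: the difference goes from +5.4 kcal/mol to +5.1 kcal/mol, a change of 0.3 kcal/mol. For this class the count runs over 368 pairs, which draw on 264 reactions: one reaction energy shifts by 1.4 kcal/mol and a pair's difference by 0.4 kcal/mol (median sizes); in eight pairs out of ten the difference changes by 0.7 kcal/mol at most; a lower member is named in electronic energy in 303 pairs; in free energy that member stays lower in 290, gives way in none, and the call is too close in 13; that count includes this pair. For one more pair from the class, carry the difference in electronic energy over unchanged; eight times out of ten the difference in free energy lies within 0.7 kcal/mol of that; the ranking is kept in 290 of 303 ranked pairs; one reaction energy alone shifts by 1.4 kcal/mol in the median, at least double the 0.4 kcal/mol of a difference; the 0.7 kcal/mol reflects how the differences scatter, not how accurate the harmonic treatment is. In this pair the difference changes by 0.3 kcal/mol, within the rule's 0.7 kcal/mol; and the oxazol-2-yl member keeps the lower reaction energy from electronic energy to free energy.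

How often such an estimate holds was counted on some computed cases of the class; for further cases it may hold less often.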